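`[CH4:11].C=NC(=O)[N:7]=[C:2]=O>>C=NC(=O)[NH:7][C:2](=O)[CH3:11]` is the first reaction, and `O[C:8](O)=[O:4].C=[N:12][CH:3]=C>>C=[N:12][C:8](O)(O)[O:4][CH:3]=C` is the second reaction. I read schemes like these the way I read any page of a notebook: find the atoms that carry labels, see what each is tied to on the left, see what it is tied to on the right, and write down the differences. Neither scheme has a ring in its starting materials or in its product, and each is short enough to follow atom by atom.

The first reaction puts methane, `[CH4:11]`, in with `C=NC(=O)[N:7]=[C:2]=O`. Methane is the plainest thing on a shelf: one carbon, C11, with four hydrogens on it, and H11 is the one that moves. The other reactant is a chain of functional groups. Its business end is an isocyanate: N7 holds a double bond to C2, and C2 holds a double bond to an oxygen. Next to N7 sits a carbonyl carbon, and on the other side of that carbonyl a nitrogen holds a double bond to a methylene end. The product, `C=NC(=O)[NH:7][C:2](=O)[CH3:11]`, tells where everything went. C11-H11 breaks. C11-C2 forms, and C2 now carries a methyl group. N7-H11 forms, and N7 now carries a hydrogen. N7-C2 drops to a single bond, and C2 keeps its double bond to oxygen. In shop terms, methane is split across a double bond of the isocyanate: its hydrogen lands on nitrogen and its methyl group lands on carbon. What is there at the end that was not there at the start is an acetyl group on N7. The middle carbonyl and the imine end ride along as drawn. At the transition state the reacting atoms form a ring of four atoms: C2, C11, H11 and N7.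

Each barrier is counted from the separated molecules; all stand at ωB97M-V/def2-TZVP on geometries from B3LYP-D3(BJ)/def2-SVP in the gas phase. A frequency calculation at B3LYP-D3(BJ)/def2-SVP gives the zero-point and thermal terms; the temperature is 298.15 K. The first reaction's barrier in kcal/mol: electronic energy 68.7; with zero-point energy 67.0; enthalpy 66.0; free energy (harmonic, 1 atm) 76.2; free energy (low modes after Grimme, 1 M) 74.6.

The second reaction brings carbonic acid, `O[C:8](O)=[O:4]`, to `C=[N:12][CH:3]=C`. Carbonic acid is one carbon, C8, with two hydroxyl groups and a double bond to O4. The other reactant is a chain of four heavy atoms with a double bond at each end: a methylene end on N12, then C3 on N12, and C3 carrying a methylene end of its own. Read another way, N12 bears a vinyl group, and C3 is the vinyl carbon tied to it. The product, `C=[N:12][C:8](O)(O)[O:4][CH:3]=C`, takes some tracing. C8-N12 forms. O4-C3 forms. C3-N12 breaks. C8-O4 drops to a single bond. The vinyl group has left N12 and now stands on O4, and N12 now stands on C8. C8 ends with four single bonds: to the two hydroxyl groups, to O4 and to N12. N12 keeps its double bond to the methylene end, and the vinyl group keeps its own double bond. What is there at the end that was not there at the start is a carbon bearing three oxygens and a nitrogen, with a vinyl ether link through O4. At the transition state the reacting atoms again form a ring of four atoms: C8, O4, C3 and N12.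

The second reaction's barrier in kcal/mol: electronic energy 64.7; with zero-point energy 64.4; enthalpy 63.8; free energy (harmonic, 1 atm) 76.5; free energy (low modes after Grimme, 1 M) 74.7. At 298.15 K a move of the standard state from 1 atm to 1 M takes 1.9 kcal/mol (RT ln 24.46) off both free-energy barriers: two molecules become one saddle point in each reaction. The low modes' treatment after Grimme moves the first reaction's barrier by +0.3 and the second's by +0.1 kcal/mol in the last step, apart from the standard state.

Both schemes start from a carbon with a double bond to a neighbour, and in both that double bond ends as a single bond while the carbon takes on a new partner. Both pass through a ring of four atoms. From there the drawings part ways. The first reaction builds a carbon-carbon bond, and the second reaction builds a carbon-nitrogen bond and a carbon-oxygen bond. The group that travels in the first reaction is a hydrogen from a bare hydrocarbon, and the group that travels in the second reaction is a vinyl group, going from nitrogen to oxygen. The product of the first reaction keeps a carbonyl at the carbon that took the new bond, and the product of the second reaction has none there. Methane hands over one of its hydrogens, and the hydroxyl groups of carbonic acid keep theirs. Put the schemes side by side and in the first reaction a hydrogen is among the atoms whose bonds form or break, in the second reaction none is; both start from two molecules and end as one; the two are paired because their electronic barriers lie within 5.0 kcal/mol, their heavy atoms within three, they share no molecule and are not of one class.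

The first reaction's barrier is the higher by 4.0 kcal/mol in electronic energy; in free energy (low modes after Grimme, 1 M) no more than 1.0 kcal/mol lies between the two. Step by step, the first reaction's barrier less the second's changes by -1.4 with zero-point energy, by -0.4 on the way to enthalpy, by -2.5 on the way to free energy and by +0.2 kcal/mol in the last step: together -4.1 kcal/mol, from +4.0 kcal/mol in electronic energy to -0.1 kcal/mol in free energy (low modes after Grimme, 1 M); a plus raises the first reaction's barrier against the second's. The largest of the four parts is that of the step to free energy; that step leads in 42 of every 100 pairs of this kind (a hydrogen at the changing bonds in one reaction alone; both from two molecules to one) chosen as this one is, computed alike, in which one step leads at all. From enthalpy to free energy (harmonic, 1 atm) the second reaction's barrier shifts by +12.7 and the first reaction's by +10.2 kcal/mol; 2.5 kcal/mol lies between the two steps, and the higher one is the second reaction's. Of the first reaction's step of +10.2 kcal/mol from enthalpy to free energy (harmonic, 1 atm), translation gives +10.1, rotation +2.7, the vibrations -2.6 kcal/mol. The second reaction: translation +10.8, rotation +5.2, vibrations -3.3 kcal/mol: together the step of +12.7 kcal/mol from enthalpy to free energy (harmonic, 1 atm). The gap between the two steps comes from the motion of whole molecules (translation and rotation), 3.2 kcal/mol; 0.7 kcal/mol of it is taken back by the vibrations; the larger of the two differences comes from the motion of whole molecules in 82 of 100 pairs of this kind in which this step leads. In this pair, as in 67 of 100 of its kind, the lower zero-point step is that of the reaction with a hydrogen among the atoms whose bonds form or break; here every pair of the kind is counted, whichever step leads, and only the two zero-point steps are compared.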